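`COC(=O)Oc1cccc([C:2]#[N+:1][S-:7])c1.C[CH:4]=[CH2:6]`

On C2 of the nitrile sulfide sits a benzene ring, and on C4 of the alkene sit a methyl group and one hydrogen, in the reaction `COC(=O)Oc1cccc([C:2]#[N+:1][S-:7])c1.C[CH:4]=[CH2:6]>>COC(=O)Oc1cccc([C:2]2=[N:1][S:7][CH2:6][C@H:4]2C)c1`.

The step drawn here, read from left to right, is a 1,3-dipolar cycloaddition of a nitrile sulfide to an alkene.

Which molecule brings the chain of three atoms? It is `COC(=O)Oc1cccc([C:2]#[N+:1][S-:7])c1`, and the chain runs from C2 through N1 to S7. C2 is triply bonded to N1, N1 bears a formal positive charge, and S7, at the end of the chain, bears a formal negative charge. The only other neighbour of C2 is the benzene ring. That ring carries one further substituent, a methyl carbonate group joined through oxygen, meta to C2.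

What does the other molecule bring? It is propene, `[CH2:6]=[CH:4]C`, with C4 and C6 joined by a double bond. C4 bears the methyl group and a hydrogen. C6 is the methylene end, with two hydrogens.

Which bonds change? Two bonds form. C2-C4 joins the carbon end of the chain to the methyl-bearing alkene carbon, and S7-C6 joins the sulfur end of the chain to the methylene end. C4-C6 drops to a single bond. C2-N1 is drawn triple in the reactant and double in the product. The bond between nitrogen and sulfur is drawn single on both sides, and no bond breaks as drawn.

What is new in the product, `COC(=O)Oc1cccc([C:2]2=[N:1][S:7][CH2:6][C@H:4]2C)c1`? It holds a five-membered ring of C2, N1, S7, C6 and C4, and the formal charges are gone. C2 now bears the benzene ring, the new bond to C4 and its double bond to N1. C4 is a stereocentre, with methyl, hydrogen, C2 and C6 around it. C6 is a ring methylene bonded to sulfur.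

Both barriers count from the separated molecules, at B3LYP-D3(BJ)/def2-SVP, with geometries and harmonic frequencies of that level, as ideal gases at 298.15 K and 1 atm each; in this class two molecules meet at the saddle point.

Added here are the changes in zero-point energy and thermal enthalpy and the entropy term, which is minus the temperature times the change in entropy.

In electronic energy 5.2 kcal/mol, in free energy 19.1 kcal/mol: this reaction's correction comes to +13.9 kcal/mol.

The entropy term alone comes to +13.3 kcal/mol: at the saddle point two molecules move as one unit, and free motion has turned into vibration.

491 reactions of the class are counted: their median correction is +13.3 kcal/mol, and four of five run from +12.2 kcal/mol to +14.8 kcal/mol; here it lies inside that range.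

Adding 13.3 kcal/mol to the electronic barrier of each of these reactions gave the one in free energy to within 1.5 kcal/mol in at least four cases in five: the margin to keep.

For this reaction the sum is 18.5 kcal/mol, the computed barrier 19.1 kcal/mol: a gap of 0.6 kcal/mol, inside the margin.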